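`C[Se@:9](=[O:8])[C@:2]1(c2cccnc2)CC[CH2:4]1`

Note to self, this one from the drawing up. The ring of atoms in which the bonds change has five members, in the order Se9, C2, C4, H4, O8, and the step as drawn is `C[Se@:9](=[O:8])[C@:2]1(c2cccnc2)CC[CH2:4]1>>C[Se:9][OH:8].c1cncc([C:2]2=[CH:4]CC2)c1`.

As drawn, from left to right, this step is a selenoxide syn elimination.

The reactant is one molecule, a cyclobutane in which C2 carries both the selenium and a pyridine ring. That pyridine is attached through a carbon with one ring atom between it and the pyridine nitrogen. Se9 carries a methyl group and O8, drawn with a double bond to selenium. C4 is the ring methylene next to C2, and H4 is one of its two hydrogens. The reactant is drawn with a defined configuration at Se9, while the stereo mark at C2 comes only from the atom labels; on the product side neither atom is a stereocentre. That side holds two molecules. One is a small selenium compound: Se9 bears the methyl group and a hydroxyl group made up of O8 and the former H4. The other is a cyclobutene with the pyridine ring on C2, one end of its alkene. The new bond is H4-O8. H4-C4 breaks, and C2-Se9 breaks as well. C4-C2 rises to a double bond, and Se9-O8 drops to a single bond.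

Energies, geometries and harmonic frequencies alike come from B3LYP-D3(BJ)/def2-SVP, gas phase; throughout this class one molecule becomes two; a reaction energy here is the product side's energy less the reactant side's, taken between the separate, relaxed molecules of the two sides. A correction of -2.3 kcal/mol leads from this step's reaction energy of 5.3 kcal/mol in electronic energy to 3.0 kcal/mol with zero-point energy. Every vibration keeps some energy even at absolute zero, its zero-point energy; two molecules made from one have fewer vibrations together than the one had. Leaving the class aside and counting all 8,144 computed steps in which one molecule becomes two, none larger than 24 non-hydrogen atoms, the median of the corrections is -3.8 kcal/mol and four in five fall between -5.0 kcal/mol and -2.4 kcal/mol; so a step of no known class is estimated by its electronic reaction energy less 3.8 kcal/mol, with 1.4 kcal/mol as the margin. Among 106 counted steps of this class the median correction is -2.3 kcal/mol; -2.7 kcal/mol to -1.9 kcal/mol holds four in five; the step told here stands inside that range. For a further step of the class: take 2.3 kcal/mol off its electronic reaction energy to obtain the one with zero-point energy; margin 0.4 kcal/mol, that range's farthest reach from its median; the two margins come from how far the corrections scatter; the error of the level itself is in neither. The coarser rule, worked on this step, gives 1.5 kcal/mol where the calculation has 3.0 kcal/mol: 1.5 kcal/mol apart, outside the coarser rule's margin of 1.4 kcal/mol. The class's rule on this step: 5.3 kcal/mol less 2.3 kcal/mol gives 3.0 kcal/mol, which is the computed value to the tenth; on this step the class's rule is the closer of the two.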